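Read from `CC(=O)[C:8]#[N+:9][O-:4].Fc1ccc([C:6]#[CH:7])cc1>>CC(=O)[c:8]1[n:9][o:4][cH:7][c:6]1-c1ccc(F)cc1`, the bonds to be made are C8-C6 and O4-C7, and no bond has to be broken outright. The step drawn here, read from left to right, is a 1,3-dipolar cycloaddition of a nitrile oxide to an alkyne. The nitrile oxide is `CC(=O)[C:8]#[N+:9][O-:4]`: C8 is joined by a triple bond to N9, which bears a formal positive charge, and N9 is joined by a single bond to O4, which bears a formal negative charge. C8 also carries an acetyl group, attached through its carbonyl carbon. The alkyne is `[CH:7]#[C:6]c1ccc(F)cc1`, with its triple bond between C6 and C7 at the end of the chain: C6 carries a phenyl ring with a fluorine atom para to the point of attachment, and C7 carries a hydrogen atom. The product is `CC(=O)[c:8]1[n:9][o:4][cH:7][c:6]1-c1ccc(F)cc1`, a neutral isoxazole, whose five-membered ring has the atoms C8, N9, O4, C7 and C6 in sequence and shows no formal charges. The new bond C8-C6 links the two carbon atoms that bear the substituents, placing the acetyl group and the fluorophenyl ring on neighbouring ring carbons. The new bond O4-C7 links the oxygen atom of the dipole to the carbon atom that bears hydrogen. In the Kekulé drawing of the product, C6-C7 and C8-N9 are both double bonds, where each was a triple bond in its reactant. The energies are electronic, in the gas phase; by reaction energy is meant the difference between the separate, relaxed molecules of the two sides; both levels are run on one set of geometries, from B3LYP-D3(BJ)/def2-SVP. The reaction energy of this step is -80.9 kcal/mol at B3LYP-D3(BJ)/def2-SVP, -84.5 kcal/mol at ωB97M-V/def2-TZVP; the shift is -3.6 kcal/mol. In this class, with 231 steps counted, shifts run from -4.5 kcal/mol to -2.6 kcal/mol in eight cases of ten, with a median of -3.5 kcal/mol; this step, one of those counted, lies inside that span. With a further step of this class in hand, take 3.5 kcal/mol off the value at B3LYP-D3(BJ)/def2-SVP, and the result estimates its reaction energy at ωB97M-V/def2-TZVP, allowing 1.0 kcal/mol (how far the span above reaches from its median); it is the shift's spread that the margin measures: how near either level comes to the true value is another matter. Applied to this step, the rule turns -80.9 kcal/mol into -84.4 kcal/mol (less 3.5 kcal/mol), against -84.5 kcal/mol at ωB97M-V/def2-TZVP, a gap of 0.1 kcal/mol, inside the margin.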